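Question: which bonds have to be made and broken, between which atoms, in `O=[C:3]=[CH2:5].C[C:8](F)=[C:6]=O>>C[C@@:8]1(F)[C:3](=O)[CH2:5][C:6]1=O`? The step drawn here, read from left to right, is a [2+2] cycloaddition of two ketenes to a cyclobutane-1,3-dione. C5-C6 and C3-C8 are the two new bonds; no bond breaks outright, while C5-C3 drops to a single bond and C8-C6 drops to a single bond. On the left stand two molecules. One is the parent ketene, with a methylene end at C5 and the carbonyl carbon C3. The other is a ketene whose carbonyl carbon is C6 and whose other end, C8, carries a methyl group and a fluorine atom. On the right stands one molecule, a four-membered carbon ring. In it, C5-C6 joins the methylene end to the carbonyl carbon of the substituted ketene, and C3-C8 joins the carbonyl carbon of the parent ketene to the substituted end. C5 is flanked by two carbonyl carbons, and C8 has four single bonds: to the methyl group, the fluorine atom, C3 and C6.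

One set of geometries, optimised at B3LYP-D3(BJ)/def2-SVP, serves both levels; the energies are electronic, in the gas phase; a reaction energy is the difference between the separate, relaxed molecules of the two sides. At B3LYP/def2-SVP this step's reaction energy is -30.0 kcal/mol; at B3LYP-D3(BJ)/def2-SVP it is -34.6 kcal/mol: a shift of -4.6 kcal/mol. Over 52 counted steps of this class, the same change of level shifts the reaction energy by -7.3 kcal/mol in the median, by -7.9 kcal/mol to -5.2 kcal/mol in eight of ten; among those counted, this step lies over that span. For a further step in this class, the estimate of the reaction energy at B3LYP-D3(BJ)/def2-SVP is the value at B3LYP/def2-SVP less 7.3 kcal/mol, give or take 2.1 kcal/mol (how far the span above reaches from its median); the margin is on the shift between the two levels alone, not on how accurate either level is. For this step the rule yields -30.0 kcal/mol less 7.3 kcal/mol, that is -37.3 kcal/mol, where B3LYP-D3(BJ)/def2-SVP gives -34.6 kcal/mol; the difference, 2.7 kcal/mol, is outside the margin.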